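Student: What does the saddle point of this carbon transfer look like, and how high does it stand?

Let us begin with what the forecaster could see, and what not. It had the drawn structures, the bonds that change, and the kind of calculation that was asked for; it had no number from that calculation. The two reactants are `O[CH:5]=[O:6]` and `C[C:4](O)([OH:3])[CH2:9]N`, and the products are `C[C:4](O)=[O:3]` and `N[CH2:9][CH:5](O)[OH:6]`. Set the two sides next to each other. In the reactant the methylene carbon C9, which bears the amino group, is bonded to C4, a carbon that carries a methyl group and two hydroxyl groups. In the product C9 is bonded to C5, the carbon of the other reactant. C5-C9 forms and C9-C4 breaks. The hydrogen H3 changes its oxygen as well: H3-O3 breaks and O6-H3 forms. C4-O3 rises to a double bond, and C5-O6 drops to a single bond. The reacting atoms C4, O3, H3, O6, C5 and C9 form a ring of six atoms at the transition state.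

From this the forecaster reasoned toward a barrier. It reasoned that a migrating carbon should be much harder to hand over than a proton or a hydride, because that carbon would have to be partly bonded to both partners at once with poor overlap. The forecaster therefore expected a high barrier. The forecaster judged that neither the amino group on the migrating carbon nor the methyl group would change this much. The forecaster also argued that the two sides should be close in energy, since a carbon with two hydroxyl groups would be destroyed on one side and created on the other. The forecaster concluded that the transition state would therefore be central. For the geometry it expected the forming carbon-carbon bond to be long. It pictured the proton between the two oxygens, with the new bond to oxygen expected to be somewhat stretched.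

The RGD1 data set reports no path followed from this saddle point at a DFT level; it assigned the saddle point to this reaction with a trained classifier. The saddle point and the energies are the set's: electronic energies at B3LYP-D3/TZVP in the gas phase, each side as the set optimised it, each molecule on its own. Ours, at B3LYP-D3(BJ)/def2-SVP on the set's geometries, are the bond orders (Wiberg, IAO basis) and the IAO charges.

Take the carbon-carbon contact to begin with. The optimised saddle point has C5-C9 at 2.35 Å at the transition state, and beside it C9-C4 at 2.36 Å. On the new carbon-carbon distance, the forecast of 2.20 Å for C5-C9 came out 0.15 Å too short, which counts as a hit. Now the hydrogen between its two oxygens: here the structure shows O6-H3 at 1.15 Å and H3-O3 at 1.25 Å. The forecast of 1.25 Å for O6-H3 came out 0.10 Å too long, which counts as a hit.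

Lengths are one measure; bond orders are another. In bond orders, the bond order of O6-H3 at the transition state, 0.48, is larger than that of C5-C9, 0.32, while the bond order of C9-C4 at the transition state, 0.36, and that of H3-O3, 0.38, are about the same. The two carbon-oxygen bonds of the ring appear as C4-O3 with a bond order of 1.39 at the transition state and C5-O6 with a bond order of 1.34. How far has each bond come between the reactant picture and the product picture? For the two bonds that form, C5-C9 has made 34% of its change in bond order at the transition state, and O6-H3 has made 56% of its change in bond order. For the two bonds that break, C9-C4 has made 61% of its change in bond order, and H3-O3 has made 56% of its change in bond order. Over the whole set, the four forming and breaking bonds have made 52% of their change in bond order on average. As for where that places the saddle point, the blind forecast that the transition state would be central holds: this is a central transition state.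

That leaves the energies. Between the two sides the calculation finds a -1.6 kcal/mol reaction energy. For the way back there is a reverse barrier above the separate products that comes to 61.6 kcal/mol. In the forward direction the saddle point stands at a barrier of 60.0 kcal/mol above the separate reactants. Regarding that height, the blind forecast of 39.0 kcal/mol for the barrier came out 21.0 kcal/mol too low. A second calculation, at the more reliable ωB97M-V/def2-TZVP//B3LYP-D3(BJ)/def2-SVP and with each molecule at its lowest located minimum, gives this step a forward barrier of 76.4 kcal/mol.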